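Which groups sit at the reacting atoms? In `C[C:8]1(C)[S:2][CH:6]=[CH:7][CH:3]=[C:4]1c1cccc(F)c1>>C[C:8](C)=[C:4](c1cccc(F)c1)/[CH:3]=[CH:7]\[CH:6]=[S:2]`, C8 carries two methyl groups, and its ring neighbour C4 carries a meta-fluorophenyl group, while C3, C7 and C6 each carry one hydrogen. S2 carries no group at all. The step drawn here, read from left to right, is a six-electron ring opening of a 2H-thiopyran, in which the bond from sulfur to the saturated ring carbon breaks, to an open-chain thiocarbonyl compound with a cis middle double bond.

What is the molecule on the left? It is a six-membered ring made up of S2, C6, C7, C3, C4 and C8, with one sulfur and five carbons. S2 is a sulfide sulfur, held by single bonds to C8 and C6. The ring has two carbon-carbon double bonds, one between C6 and C7 and one between C3 and C4, and a single bond links them through C3-C7.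

What is the molecule on the right? It is an unbranched chain of the same six atoms, in the order C8, C4, C3, C7, C6, S2. Three double bonds alternate along it: C8 to C4, C3 to C7, and C6 to S2. S2 stands at one end as a terminal thiocarbonyl sulfur, and C8 stands at the other end. The two sides are isomers, with one molecule on each.

Which bonds are gone, and which are new? S2-C8 breaks, and the ring is open. No pair of atoms that is apart on the left is bonded on the right. S2-C6 rises to a double bond. C8-C4 rises to a double bond. C3-C7 rises to a double bond. C4-C3 drops to a single bond. C7-C6 drops to a single bond.

The two reaction energies told here are taken between the reactant and the product, each at its lowest located minimum, as the product side's energy less the reactant side's; a single level serves throughout, B3LYP-D3(BJ)/def2-SVP in the gas phase, for geometries and harmonic frequencies too; the class is one in which one molecule becomes another; each species counts as an ideal gas at 1 atm, 298.15 K. This step has an electronic reaction energy of 15.7 kcal/mol; in free energy it stands at 12.9 kcal/mol: a correction of -2.8 kcal/mol. The correction splits into -0.2 kcal/mol from zero-point energy and thermal enthalpy and -2.6 kcal/mol from the entropy term.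

Over all 14,077 computed steps in which one molecule becomes another, whatever their class, none larger than 26 non-hydrogen atoms, the corrections have their median at 0.0 kcal/mol; -1.7 kcal/mol to +2.8 kcal/mol holds four in five; where no class is known, nothing is added to the electronic reaction energy; keep a margin of 2.8 kcal/mol.

In this one class 290 steps are counted: median correction -2.8 kcal/mol, four fifths of them between -3.5 kcal/mol and -2.0 kcal/mol; this step's own correction lies inside that range. The class's rule gives a further step's reaction energy in free energy as its electronic reaction energy less 2.8 kcal/mol, give or take 0.8 kcal/mol (how far that range reaches from its median); neither margin says how accurate a reaction energy is at this level: each measures the spread of the correction.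

Worked on this step, the rule by the count of molecules keeps 15.7 kcal/mol; computed: 12.9 kcal/mol; 2.8 kcal/mol apart, inside the count's margin of 2.8 kcal/mol. With the class's median, 15.7 kcal/mol less 2.8 kcal/mol, the estimate for this step, 12.9 kcal/mol, meets the computed value to the tenth; on this step the class's rule is the closer of the two.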